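The reaction as drawn is `CC(=O)OC[N+:5]([CH-:2][CH:1]=[CH2:4])=[CH2:3]>>CC(=O)OC[N:5]1[CH:2]=[CH:1][CH2:4][CH2:3]1`. N5 carries the acetoxymethyl group and a formal positive charge. It is double-bonded to the methylene carbon C3 and single-bonded to C2, which bears one hydrogen and a formal negative charge. C2 is joined to C1, and C1 is double-bonded to the terminal methylene carbon C4. The acetoxymethyl group therefore stands directly next to both C3 and C2, while the terminal atoms C3 and C4 bear two hydrogens each. As drawn, from left to right, this step is a 1,5-electrocyclisation of a C-vinyl azomethine ylide.

The product `CC(=O)OC[N:5]1[CH:2]=[CH:1][CH2:4][CH2:3]1` holds a five-membered ring. The drawn change is compact: C3-C4 forms, C2-C1 rises to a double bond, N5-C3 drops to a single bond, and C1-C4 drops to a single bond. No bond breaks outright. Bond orders are Wiberg bond orders in the IAO basis and charges are IAO charges, at B3LYP-D3(BJ)/def2-SVP. How wide is the gap between C3 and C4 at the transition state, and how far has the new bond come there? The calculation finds C3-C4 measuring 2.50 Å at the transition state, against C3-C4 measuring 1.55 Å at the product end of the path. C3-C4 stands at 31% of its change in bond order at the transition state, with a C3-C4 bond order of 0.44. What has happened along the chain meanwhile? There the saddle point shows a C2-C1 bond order of 1.50, an N5-C3 bond order of 1.27 and a C1-C4 bond order of 1.47. Where does this point lie between reactant and product? This is an early transition state, and the path has a single stage.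

Do the charges on the two chain ends shift on the way to this point? One end shows a charge of -0.33 e on C3 at the reactant end of the path and a charge of -0.27 e on C3 at the transition state. The other end shows a charge of -0.35 e on C4 at the reactant end of the path and a charge of -0.34 e on C4 at the transition state.

How high is the climb, and where does the step end? Energies are given in free energy (low modes after Grimme, 1 M) at ωB97M-V/def2-TZVP//B3LYP-D3(BJ)/def2-SVP in the gas phase, unless something else is named, and a barrier is counted from the reactant at its lowest located minimum. The ring closure has a barrier in free energy (low modes after Grimme, 1 M) above the reactant at its lowest located minimum at ωB97M-V/def2-TZVP//B3LYP-D3(BJ)/def2-SVP in the gas phase that comes to 8.6 kcal/mol. The step ends with a reaction energy in free energy (low modes after Grimme, 1 M) between the separate, relaxed molecules of the two sides at ωB97M-V/def2-TZVP//B3LYP-D3(BJ)/def2-SVP in the gas phase that comes to -47.0 kcal/mol.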